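Which bonds have to be made and broken in `CC(C)Oc1ccc[n:6]c1.C[C:9](=[O:1])[O:5][OH:3]>>CC(C)Oc1ccc[n+:6]([O-:3])c1.C[C:9]([OH:1])=[O:5]`?

As drawn, from left to right, this step is an oxidation of a pyridine at nitrogen to its N-oxide by a peracid.

Two bonds form, N6-O3 and H3-O1, and two break, O3-H3 and O3-O5. In the same step, as drawn, C9-O1 drops to a single bond and O5-C9 rises to a double bond.

What sits at the reacting atoms of the pyridine? This molecule, `CC(C)Oc1ccc[n:6]c1`, is a six-membered ring with one nitrogen, N6. N6 has two ring carbons as neighbours, bears no hydrogen and has no formal charge. An isopropoxy group stands on a ring carbon, and one unsubstituted ring carbon lies between that carbon and N6.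

What sits at the reacting atoms of the peracid? This molecule, `C[C:9](=[O:1])[O:5][OH:3]`, has three oxygen atoms, each in a different place. O1 is doubly bonded to C9 and bears nothing else. O5 bridges C9 and O3 through two single bonds. O3 is the end of the chain, with H3 as its one other neighbour. C9 carries a methyl group as its third substituent.

What is new in the products? In `CC(C)Oc1ccc[n+:6]([O-:3])c1`, N6 bears O3, with a positive formal charge on N6 and a negative formal charge on O3, whose only bond now goes to N6. The other product, `C[C:9](=[O:5])[OH:1]`, is acetic acid: the former H3 now stands on O1, and O5 is the carbonyl oxygen on C9.

The two barriers are taken from the separated molecules; one level serves throughout, B3LYP-D3(BJ)/def2-SVP, for geometries and harmonic frequencies too; free energies are for ideal gases at 1 atm each, 298.15 K; in this class two molecules meet at the saddle point.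

A free energy of activation holds more than the electronic barrier: the changes in zero-point energy and thermal enthalpy, and the entropy change times minus the temperature.

This step shows 11.1 kcal/mol as electronic barrier and 20.6 kcal/mol in free energy, hence a correction of +9.5 kcal/mol.

By itself the entropy term is +9.7 kcal/mol: two molecules that moved freely are one unit at the saddle point, and that motion is now vibration.

+10.2 kcal/mol is the median correction over 58 of the class's steps, and +9.7 kcal/mol to +12.4 kcal/mol holds four in five of them; the step told here lies under that range.

The class's lesson for a further step: electronic barrier plus 10.2 kcal/mol for the barrier in free energy; a margin of 2.2 kcal/mol covered at least four in five counted steps.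

The rule's answer for this step is 21.3 kcal/mol, the calculated barrier 20.6 kcal/mol; they part by 0.7 kcal/mol: inside the margin; the margin is the greater distance from the median to an end of the range, so a step past the end nearer the median may still fall inside it.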